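On seeing the structures, the forecaster thought of a ring closure in which a four-carbon chain adds across a double bond. The drawn molecules allow that much to be read directly. Partner A is `[CH2:5]=[CH:1]/[CH:7]=[CH:6]/C`, which bears C1, C5, C6 and C7, and partner B is `N#C/[CH:4]=[CH:8]/Cl`, which bears C4 and C8. In partner A the chain runs C6, C7, C1, C5, with a methyl group on C6 and two hydrogens on C5. In partner B a cyano group stands on C4 and a chlorine on C8. The product `C[C@H]1C=CC[C@@H](Cl)[C@@H]1C#N` is a six-membered ring.

For the lengths, the forecaster reasoned that the two new bonds should be unequally developed at the saddle point. It reasoned that C5, having no substituent, could come close to the chlorine-bearing C8. The contact of C6 with C4 was expected to stay longer, because it joins two substituted carbons. The forecaster thought that the cyano group would keep negative character on C4, and that such a carbon should remain less bonded. For the barrier, the forecaster judged that the cyano group and the chlorine would draw electron density out of the double bond of partner B, and that this should make it a good match for partner A. The forecaster assumed that the methyl group would push density along the chain. It concluded that the barrier should be neither small nor large. As to the position of the saddle point, the forecaster pictured it about midway, and it expected both new bonds to be still long beside their product values.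

The calculation can now be followed item by item, geometry coming before energy. At the exo saddle point the reacting atoms form a ring of six atoms, and the path has a single stage. The optimised structure has C5-C8 measuring 2.10 Å at the transition state. On this contact, the forecast of 2.17 Å for C5-C8 was 0.07 Å too long, which counts as a hit. The other closing contact appears as C6-C4 measuring 2.45 Å. The forecast of 2.38 Å for C6-C4 was 0.07 Å too short, which counts as a hit. For reference, the ring once closed shows C5-C8 measuring 1.54 Å at the product end of the path and C6-C4 measuring 1.56 Å.

The energy needs a convention: barriers are counted from the separated molecules; unless something else is named they are given in electronic energy, in the gas phase, at ωB97X-D/def2-SVP//B3LYP-D3(BJ)/def2-SVP. A decomposition is available for the geometry level: the 18.7 kcal/mol of electronic energy to distort partner A, the 12.6 kcal/mol of electronic energy to distort partner B and the electronic interaction energy of -18.7 kcal/mol between them add up to the barrier of 12.6 kcal/mol in electronic energy above the separated molecules at B3LYP-D3(BJ)/def2-SVP in the gas phase. The single-point calculation on that geometry yields a barrier of 16.7 kcal/mol in electronic energy above the separated molecules at ωB97X-D/def2-SVP//B3LYP-D3(BJ)/def2-SVP in the gas phase. Regarding this height, the blind forecast of 21.0 kcal/mol for the barrier in electronic energy above the separated molecules at ωB97X-D/def2-SVP//B3LYP-D3(BJ)/def2-SVP in the gas phase was 4.3 kcal/mol too high. The ring closure as a whole comes with a -52.7 kcal/mol reaction energy in electronic energy between the separate, relaxed molecules of the two sides at ωB97X-D/def2-SVP//B3LYP-D3(BJ)/def2-SVP in the gas phase.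

What remains is where along the change of bonding the saddle point lies. A word on definitions is needed: by bond order is meant the Wiberg bond order in the IAO basis, by charge the IAO charge, at B3LYP-D3(BJ)/def2-SVP. In these terms C5-C8 has made 43% of its change in bond order at the transition state, and C6-C4 has made 27% of its change in bond order. Across both contacts, the two forming bonds have made 35% of their change in bond order on average. The calculation also reports a synchronicity of 0.78 at the transition state. Between the two molecules, partner A has given up 0.17 e of charge at the transition state. As for the position, the blind forecast that the transition state would be central does not hold: this is an early transition state.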